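The bonds that have to be made and broken carry their atom labels in the reaction as drawn: `C[Se@:1](=[O:5])[CH2:8][CH2:4]c1ccccc1F>>C[Se:1][OH:5].Fc1ccccc1[CH:4]=[CH2:8]`. As drawn, from left to right, this step is a selenoxide syn elimination. In the reactant, Se1 carries a methyl group, the doubly bonded O5 and the methylene carbon C8, and the drawing fixes the configuration at Se1. C8 is joined to C4, which bears H4, a further hydrogen and an aromatic ring with a fluorine ortho to the point of attachment. H4 passes from C4 to O5: the H4-O5 bond forms and the H4-C4 bond breaks. The C8-Se1 bond breaks, and C4-C8 rises to a double bond. Se1-O5 drops to a single bond. At the saddle point the reacting atoms Se1, O5, H4, C4 and C8 form a ring of five atoms. Two molecules result. In one, Se1 is bonded to a methyl group and to O5, which now carries the former H4. The other is ortho-fluorostyrene, with C4 and C8 as its vinyl group and C8 as the terminal methylene. No structure was relaxed in a solvent model: each such model acts on the gas-phase geometries as they are; every barrier is taken from the reactant at its lowest located minimum; all barriers rest on electronic energies from B3LYP-D3(BJ)/def2-SVP. In the gas phase this step's barrier is 18.1 kcal/mol; in a conductor-like polarizable continuum model of toluene it is 19.1 kcal/mol; the shift with the change of medium is +1.0 kcal/mol. Taking the 134 counted steps of the class together, the same change of medium shifts the barrier by +1.1 kcal/mol in the median, and by +0.4 kcal/mol to +1.5 kcal/mol in eight of ten; this step belongs to those counted and lies within that span. As for a further step of this class, the barrier in the conductor-like model of toluene is estimated as the one in the gas phase plus 1.1 kcal/mol, the margin being 0.7 kcal/mol, the span's greatest distance from the median; such a margin leaves the continuum model's own error aside; at 0.7 kcal/mol the margin is over half of the median's 1.1 kcal/mol: the rule says which way the barrier shifts rather than how far. On the present step 18.1 kcal/mol plus 1.1 kcal/mol comes out at 19.2 kcal/mol; the barrier computed in the conductor-like model of toluene is 19.1 kcal/mol, a distance of 0.1 kcal/mol, inside the margin; with nothing added the gap would be 1.0 kcal/mol.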